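`C=[C:8]([CH:9]=[C:2](N)N)[CH3:6]`

Let us draw the ring in which the bonds change: four atoms, C6, C2, C9 and C8. In the reactant of the hydrogen member, `C=[C:8]([CH:9]=[C:2](N)N)[CH3:6]`, the methyl carbon C6 is bonded to C8, C8 to C9, and C9 is doubly bonded to C2, which carries two amino groups. In the product, `C=[C:8]=[CH:9][C:2](N)(N)[CH3:6]`, the methyl group stands on C2. Between the two pictures C6-C2 forms and C6-C8 breaks. C2-C9 drops to a single bond, and C8-C9 rises to a double bond, which gives an allene.

Now we make one change. In the hydroxy member, `C=[C:8]([C:9](O)=[C:2](N)N)[CH3:6]`, C9 carries a hydroxy group where there was a hydrogen. C9 is one of the four ring atoms. It is bonded to C2 and to C8, the two atoms between which the methyl group changes place, and it is itself an end of neither C6-C2 nor C6-C8.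

What do we want to know? How high is the barrier of each member, and how far apart are the two? How long are the two bonds to C6 at each saddle point, and which of them has come further?

We need an energy convention here: unless something else is named, an energy here is an electronic energy at B3LYP-D3/TZVP in the gas phase, and a barrier is counted from the reactant as the data set optimised it on its own. The energies are the RGD1 data set's own, at B3LYP-D3/TZVP; the set assigned each saddle point to its reaction with a trained classifier and reports no path followed from any of them at a DFT level; bond orders and charges are ours, at B3LYP-D3(BJ)/def2-SVP on the data set's geometries. For the two members the calculation gives that the barrier in electronic energy at B3LYP-D3/TZVP in the gas phase (above the reactant as the data set optimised it on its own) of the hydroxy member and that of the hydrogen member lie 0.8 kcal/mol apart, which counts as about the same.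

We turn to the saddle points, and we begin with the forming bond, the one to the neighbour of C9 that carries the amino groups. The calculation finds that C6-C2 at the transition state of the hydrogen member, 2.37 Å, is longer than that bond at the transition state of the hydroxy member, 2.33 Å. Within the hydrogen member, C6-C2 at the transition state of the hydrogen member, 2.37 Å, is longer than C6-C8, 2.18 Å. Within the hydroxy member, C6-C2 at the transition state of the hydroxy member, 2.33 Å, is longer than C6-C8, 2.17 Å.

A length is one measure of a bond, and the bond order is another; by bond order is meant the Wiberg bond order in the IAO basis, at B3LYP-D3(BJ)/def2-SVP on the data set's geometries. By that measure, at the transition state of the hydrogen member, C6-C2 is less advanced than C6-C8, and at the transition state of the hydroxy member, C6-C2 is less advanced than C6-C8. Setting the members side by side, we find that the two members are about the same in the C6-C8 distance, the share of its change in bond order that C6-C2 has made and the share of its change in bond order that C6-C8 has made, all at the transition state. As to where each saddle point stands between its two sides, the transition state is central in both members.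

What remains is the product side, where the calculation gives that the reaction energy in electronic energy at B3LYP-D3/TZVP in the gas phase (between the molecules of the two sides, each as the data set optimised it on its own) for the hydrogen member, 22.1 kcal/mol, is higher than that for the hydroxy member, 20.6 kcal/mol.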